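`C[C@]1([N+](=O)[O-])C[C@:5]2(C)[N:2]=[N:3][C@H:6]1[N:9]=[N:7]2`

Two bonds have to break here, C5-N7 and N9-C6, and no new bond has to be made between atoms that were not already bonded: `C[C@]1([N+](=O)[O-])C[C@:5]2(C)[N:2]=[N:3][C@H:6]1[N:9]=[N:7]2>>C[C@]1([N+](=O)[O-])C[C:5](C)=[N:2][N:3]=[CH:6]1.[N:9]#[N:7]`.

As drawn, from left to right, this step is a retro-Diels-Alder loss of dinitrogen from the bicyclic adduct of an azine and an alkene.

Take the reactant apart, one bridge at a time. C5 and C6 are the two bridgeheads of a bicycle, and three bridges of two atoms each run between them. One bridge is N2 and N3, joined by a double bond. The second is N7 and N9, also joined by a double bond. The third is all carbon: a methylene carbon attached to C5, then a quaternary carbon attached to C6. That makes eight ring atoms, and any two bridges, with the bridgeheads, close a six-membered ring.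

Now the change. C5 gives up its bond to N7, and C6 gives up its bond to N9, in the same step. The N7-N9 bridge comes away whole. Its bond, drawn double in the reactant, is the triple bond of dinitrogen. What stays behind is a six-membered ring of C5, N2, N3, C6 and the two carbons of the third bridge. In that ring C5-N2 rises to a double bond, C6-N3 rises to a double bond, and N3-N2 drops to a single bond. Going round from C5, the azine ring has a carbon-nitrogen double bond, a single nitrogen-nitrogen link, a second carbon-nitrogen double bond, then the quaternary carbon and the methylene carbon.

The two bridgeheads do not carry the same things. C5 bears a methyl group, and C6 bears a hydrogen; each keeps that group in the product. The quaternary carbon next to C6 bears a methyl group and a nitro group. It is bonded directly to C6 and reaches C5 through the methylene carbon. The reactant is drawn with three stereocentres: C5, C6 and the quaternary carbon. In the product the quaternary carbon is the one stereocentre left.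

The two bonds to watch along the path are C5-N7 and N9-C6, one at each bridgehead.

How far a bond has come means the share that it has made of its change in Wiberg bond order between the path's two ends; energies are electronic, at B3LYP-D3(BJ)/def2-SVP, in the gas phase, counted from the minimum at the reactant end of the path.

The barrier comes to 8.5 kcal/mol, the reaction energy to -37.0 kcal/mol.

The saddle point in numbers: C5-N7 1.82 Å (bond order 0.55) and N9-C6 1.79 Å (bond order 0.59).

The 376 steps of its class, computed alike, have a median of 39% for how far the two breaking bonds have come at the saddle point, and eight of ten lie between 36% and 42%; here it is 41% on the mean: this step lies at the upper edge of that span, within a point of its end.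

Of these steps the half with a reaction energy of -35.3 kcal/mol or under has its saddle points at a median of 38%, the other half at 39%: within a point of each other: in this class the two halves do not part; this step is of the more downhill half.

Beside two other classes computed alike, from the most downhill on, each with its median reaction energy and the median of how far the bonds have come at its saddle points: this step's class, 376 steps: -35.3 kcal/mol, 39%; a 1,3-dipolar cycloaddition of a sulfine (a thiocarbonyl oxide) to an alkene, 511 steps: -32.1 kcal/mol, 37%; a [1,5]-sigmatropic shift of an acyl group around a cyclopentadiene ring, 184 steps: -2.7 kcal/mol, 49%.

Eight of ten or more of the steps of this step's class keep within 3 points of its median; allow for as much on a next step of the class. At the more reliable ωB97M-V/def2-TZVP the median reaction energy for the 1,3-dipolar cycloaddition of a sulfine to an alkene would be about -28 kcal/mol in place of -32.1 kcal/mol.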